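What can I read from the structures in this step, bond by bond, when a carbene meets an alkyne?

Start with what sits at each reacting atom in the drawing: `[F:5][C:2][F:6].CC(C)(c1ccc([N+](=O)[O-])cc1)[C:9]#[CH:8]>>CC(C)(c1ccc([N+](=O)[O-])cc1)[C:9]1=[CH:8][C@@:2]1([F:5])[F:6]`. Carbon C2 is the carbene centre of `[F:5][C:2][F:6]`: it has two bonds, one to F5 and one to F6, and carries no hydrogen. The alkyne `[CH:8]#[C:9]C(C)(C)c1ccc([N+](=O)[O-])cc1` has its triple bond at the end of the chain, between C8 and C9. C8 carries one hydrogen. C9 carries a carbon with two methyl groups and a phenyl ring, and that carbon has no hydrogen of its own. The phenyl ring has a nitro group para to this carbon, and the ring carbon bonded to it stands two bonds from C9.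

As drawn, from left to right, this step is an addition of a singlet carbene to an alkyne (a cyclopropene forms).

The product is one molecule, `CC(C)([C:9]1=[CH:8][C:2]1([F:5])[F:6])c1ccc([N+](=O)[O-])cc1`, built from all the atoms of both reactants. The new bonds are C2-C8 and C2-C9, and they close a three-membered ring of C2, C8 and C9. C8-C9 is a triple bond on the left and a double bond on the right. No bond drawn on the left is gone on the right. C2 now has four bonds, two to fluorine and two to ring carbons. C8 has three neighbours: C2, C9 and its hydrogen. C9 has three as well: C2, C8 and the carbon with the two methyl groups. Both fluorine atoms share one ring carbon, and the hydrogen and the side chain stand at the two ends of the ring's double bond.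

One set of geometries, optimised at B3LYP-D3(BJ)/def2-SVP, serves both levels; by reaction energy is meant the difference between the separate, relaxed molecules of the two sides; the comparison is of electronic energies in the gas phase. At B3LYP-D3(BJ)/def2-SVP this step's reaction energy is -58.1 kcal/mol; at ωB97M-V/def2-TZVP it is -50.5 kcal/mol; that is a shift of +7.6 kcal/mol. Over 239 counted steps of this class, shifts run from +5.0 kcal/mol to +7.3 kcal/mol in eight cases of ten, with a median of +6.1 kcal/mol; this step is among those counted and lies over that span. On a further step of the class, add 6.1 kcal/mol to its reaction energy at B3LYP-D3(BJ)/def2-SVP to estimate the one at ωB97M-V/def2-TZVP, give or take 1.2 kcal/mol (how far the span above reaches from its median); such a margin covers the move from one level to the other and says nothing of the error left at the second. For this step the rule yields -58.1 kcal/mol plus 6.1 kcal/mol, that is -52.0 kcal/mol; at ωB97M-V/def2-TZVP the calculation gives -50.5 kcal/mol; the difference, 1.5 kcal/mol, is outside the margin.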